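Which carbon of the alkyne ends up on the nitrogen that carries the isopropyl group? The chain of three nitrogens in `CC(C)[N-:7]/[N+:2](C)=[N:5]/C` has two different ends: N7 bears the isopropyl group and a formal negative charge, N5 bears a methyl group, and the central N2 bears a methyl group and a formal positive charge. The partner `Cl[C:9]#[CH:3]` has two different ends as well: C9 bears the chlorine and C3 the hydrogen. Each nitrogen end can meet either carbon end, and that gives a fork with two paths.

Path 2 is drawn as `CC(C)[N-:7]/[N+:2](C)=[N:5]/C.Cl[C:9]#[CH:3]>>CC(C)[N:7]1[N:2](C)[N:5](C)[C:9](Cl)=[CH:3]1`. Here N5-C9 and N7-C3 are the new bonds, and the chlorine lands on the carbon attached to the methyl-bearing N5. Path 1 is drawn as `CC(C)[N-:7]/[N+:2](C)=[N:5]/C.Cl[C:9]#[CH:3]>>CC(C)[N:7]1[N:2](C)[N:5](C)[CH:3]=[C:9]1Cl`. Here N5-C3 and N7-C9 are the new bonds, and the chlorine lands on the carbon attached to the isopropyl-bearing N7. Both products carry a ring of five atoms, three nitrogens and two carbons. In both, N5-N2 drops to a single bond and the carbon-carbon triple bond becomes a double bond. The two paths differ in how the ends are paired.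

What has to be known? Does one new bond of a path run in front of the other at the saddle point? Where on the way does that saddle point stand? How high is each barrier, and do the two products differ in energy?

Progress along a bond needs a yardstick, and here the bond orders are of Wiberg's kind, in the IAO basis and the charges are IAO charges, at B3LYP-D3(BJ)/def2-SVP. Start with path 2: is one of its new bonds in front? At the transition state of path 2, N5-C9 and N7-C3 are about equally far along. Now the same question for path 1. N5-C3 and N7-C9 are about equally far along at the transition state of path 1. And where on the way do these saddle points stand? In the calculation, the transition state is early in both paths. What of the progress of the forming bonds and the charges on the nitrogen ends? The two paths are about the same in the mean share of their change in bond order that the two forming bonds have made, the charge on N5 and the charge on N7, all at the transition state.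

Now the heights. What follows is electronic energy at ωB97M-V/def2-TZVP on geometries from B3LYP-D3(BJ)/def2-SVP in the gas phase wherever nothing else is named, with each barrier counted from the separated molecules. For the two saddle points, from path 1 to path 2 the barrier in electronic energy above the separated molecules at ωB97M-V/def2-TZVP//B3LYP-D3(BJ)/def2-SVP in the gas phase goes down by 1.4 kcal/mol, from 16.4 kcal/mol to 15.0 kcal/mol. Path 2 is favoured over path 1, of the paths computed.

What of the two products? The reaction energy in electronic energy between the separate, relaxed molecules of the two sides at ωB97M-V/def2-TZVP//B3LYP-D3(BJ)/def2-SVP in the gas phase on path 1, -61.4 kcal/mol, and that on path 2, -61.1 kcal/mol, are about the same.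

Which differences can be found at the saddle points themselves? One lies in how evenly the two new bonds are made: the synchronicity at the transition state of path 1, 0.92, is smaller than that at the transition state of path 2, 1.00. A second lies on the alkyne carbons. Path 2 carries -0.11 e on C9 at the transition state of path 2 and -0.26 e on C3. Path 1 carries -0.15 e on C9 at the transition state of path 1 and -0.22 e on C3.

Finally, a second reading of the two barriers: the barrier in electronic energy above the separated molecules at B3LYP-D3(BJ)/def2-SVP in the gas phase on path 2, 10.8 kcal/mol, is lower than that on path 1, 12.0 kcal/mol.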